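The reaction `C=[C:2](C)[CH3:5].[O+:7]#[C:8][NH:1][O-:3]>>C=[C:2](C)[O:3][NH:1][C:8](=[O:7])[CH3:5]` brings together two small molecules. In `C=[C:2](C)[CH3:5]`, C2 is the inner carbon of a double bond and carries a methylene end and two methyl groups; C5 is one of these methyl carbons. In `[O+:7]#[C:8][NH:1][O-:3]`, N1 bears one hydrogen and links the carbonyl-type carbon C8, drawn with a triple bond to the positively charged O7, to the negatively charged oxygen O3. The product `C=[C:2](C)[O:3][NH:1][C:8](=[O:7])[CH3:5]` keeps the methylene end and the other methyl group on C2, but C2 now holds O3, and C5 has moved to C8, where it is the methyl group of an amide.

Reading the two sides against each other gives the list of events. C2-O3 forms and C5-C8 forms, while C5-C2 breaks. As drawn, C8-O7 drops to a double bond. The reacting atoms C2, O3, N1, C8 and C5 make up a ring of five atoms at the transition state, so the methyl group travels from one end of this ring to the other while O3 takes its place on C2.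

Three questions are open. How high is the barrier of such a methyl shift? Where along the path does the transition state lie? And which of the two new bonds has come further there?

Two conventions are needed for the walk along the path: bond orders are Wiberg bond orders in the IAO basis, and barriers are counted from the complex of the two partners; unless something else is named they are given in electronic energy, in the gas phase, at B3LYP-D3(BJ)/def2-SVP. On the reactant side the thing to look at is the methyl carbon C5, which still belongs to C2 and faces C8, along with the distance from O3 to C2: 25% into the stretch of the path in which the bonds change, the electronic energy at B3LYP-D3(BJ)/def2-SVP in the gas phase stands at 37.8 kcal/mol above the complex of the two partners; C2-O3 is 2.23 Å long (bond order 0.09), C5-C8 is 1.96 Å long (0.28), C5-C2 is 1.54 Å long (0.99).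

The next matter is the top of the profile. In the calculation, the transition state lies at 50% of the stretch of the path in which the bonds change, and judged by how far the bond changes have come, the transition state is central. The saddle point stands for a 55.2 kcal/mol barrier in electronic energy above the complex of the two partners at B3LYP-D3(BJ)/def2-SVP in the gas phase. Single-point energies on the same geometries yield a 57.5 kcal/mol barrier in electronic energy above the complex of the two partners at ωB97M-V/def2-TZVP//B3LYP-D3(BJ)/def2-SVP in the gas phase. As for the two new bonds, at the transition state, C5-C8 is further along than C2-O3. The computed profile has no intermediate on it: the path runs in one stage.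

Beyond the saddle point the same three contacts are worth a second look, now with attention to what is left between C5 and C2 and to how O3 sits on C2: 76% into the stretch of the path in which the bonds change, the electronic energy at B3LYP-D3(BJ)/def2-SVP in the gas phase stands at 23.4 kcal/mol above the complex of the two partners; C2-O3 is 1.86 Å long (bond order 0.71), C5-C8 is 1.57 Å long (0.92), C5-C2 is 2.18 Å long (0.12).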